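What sits at the reacting atoms of this step, and which bonds change between them?

Look at the groups on the reacting atoms in the drawing: `C/[N+:4]([CH2-:5])=[CH:9]/C#N.CO[CH:1]=[CH2:7]>>CO[C@H:1]1[CH2:5][N:4](C)[C@@H:9](C#N)[CH2:7]1`. As drawn, from left to right, this step is a 1,3-dipolar cycloaddition of an azomethine ylide to an alkene.

In the ylide, N4 bears a methyl group and a formal positive charge. C5 is a methylene end with a formal negative charge, joined to N4 by a single bond. C9 is joined to N4 by a double bond and carries one hydrogen and the cyano group. In the alkene, C1 carries one hydrogen and the methoxy group, C7 is a methylene end, and the two share the double bond. Two bonds form: C9-C7 joins the cyano-bearing carbon to the methylene end of the alkene, and C5-C1 joins the methylene end of the ylide to the methoxy-bearing carbon. C7-C1 drops to a single bond. The double bond between the nitrogen and the cyano-bearing carbon is drawn single in the product, which carries no formal charges. That product is a five-membered ring in which C7 lies between C9 and C1, and both of these are drawn as stereocentres.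

One level serves throughout, B3LYP-D3(BJ)/def2-SVP, and the energies are electronic; as its zero a barrier has the separated molecules; the structures are the gas-phase ones throughout, and a solvent model is laid on them in single-point calculations. This step's barrier stands at 3.5 kcal/mol in the gas phase and at 5.4 kcal/mol in a conductor-like polarizable continuum model of toluene, a shift of +1.9 kcal/mol with the change of medium. With 112 steps of this class counted, the barrier shifts by a median of +1.3 kcal/mol, in eight of ten steps by +1.0 kcal/mol to +1.9 kcal/mol; this step belongs to those counted and lies at the upper edge of that span. For a further step that belongs to this class, the class's rule gives that step's barrier in the conductor-like model of toluene as the one in the gas phase plus 1.3 kcal/mol, the margin being 0.6 kcal/mol, the span's greatest distance from the median; the margin is on the shift alone, not on how true the continuum model is. This step's barrier by the rule is 3.5 kcal/mol plus 1.3 kcal/mol, which is 4.8 kcal/mol, beside 5.4 kcal/mol computed in the conductor-like model of toluene; the two lie 0.6 kcal/mol apart, inside the margin; the barrier in the gas phase, left as it is, lies 1.9 kcal/mol from the value computed in the conductor-like model of toluene.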